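`[CH:7]#[N+:2][O-:8].C[C:1](C)=[CH2:6]>>C[C:1]1(C)[CH:7]=[N:2][O:8][CH2:6]1`

`Clc1cccc([C:7]#[N+:2][O-:8])c1.C[C:1](C)=[CH2:6]>>C[C:1]1(C)[C:7](c2cccc(Cl)c2)=[N:2][O:8][CH2:6]1`

The two reactions drawn here belong to one class: read from left to right, each is a 1,3-dipolar cycloaddition of a nitrile oxide to an alkene.

Same in both: the alkene partner, with two methyl groups on C1 and a bare methylene end at C6, and the nitrile oxide chain C7, N2, O8, where N2 carries the formal plus charge and O8 the formal minus charge. In the hydrogen member and the 3-chlorophenyl member alike, two new bonds form: C7-C1 and O8-C6. C7-N2 is drawn triple and drops to a double bond; C1-C6 drops to a single bond. Nothing breaks outright. The one changed group sits directly on C7, an atom that gains a bond: a plain hydrogen atom in the hydrogen member, a phenyl ring in the 3-chlorophenyl member. That ring's chlorine stands further off, at the meta position relative to the ring carbon joined to C7. Each product is an isoxazoline, a drawn ring of five atoms. Going round it: O8 is bonded to N2, N2 is double-bonded to C7, C7 to C1, C1 to C6, and C6 back to O8. C1 keeps both methyl groups, and C7 keeps the group that defines its member.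

Both members' barriers are counted from the separated molecules; the numbers compared are electronic energies in the gas phase; two barriers that lie 1.0 kcal/mol or less apart count as too close to call; the energies at both levels rest on the geometries optimised at B3LYP-D3(BJ)/def2-SVP.

At B3LYP/def2-SVP the calculation gives 19.7 kcal/mol for the hydrogen member and 22.4 kcal/mol for the 3-chlorophenyl member: the hydrogen member has the lower one, by 2.7 kcal/mol.

At B3LYP-D3(BJ)/def2-SVP one finds a barrier of 14.1 kcal/mol for the hydrogen member and of 13.2 kcal/mol for the 3-chlorophenyl member; the gap, 0.9 kcal/mol, is too close to call.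

The barriers move by -5.6 kcal/mol for the hydrogen member and by -9.2 kcal/mol for the 3-chlorophenyl member between B3LYP/def2-SVP and B3LYP-D3(BJ)/def2-SVP; the 3-chlorophenyl member's barrier less the hydrogen member's makes a gap of +2.7 kcal/mol before the change and of -0.9 kcal/mol after, a move of 3.6 kcal/mol.

With 781 pairs of 884 reactions of this class counted, a single barrier moves by a median of 7.6 kcal/mol, the gap of a pair by a median of 0.5 kcal/mol, signs left aside; eight of ten gaps keep within 1.2 kcal/mol; among the 420 pairs with a called gap at B3LYP/def2-SVP the order is the same at B3LYP-D3(BJ)/def2-SVP for 353, the other way round for 8 and too close to call for 59; the count holds this pair too.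

With a further pair of the class in view, the gap at B3LYP/def2-SVP stands for the gap at B3LYP-D3(BJ)/def2-SVP, give or take 1.2 kcal/mol in eight cases of ten; against a gap's 0.5 kcal/mol, a barrier's own median move is 7.6 kcal/mol: twice as much or more; what is counted is how the change of level carries through a pair, not the error of either level.

Worked on this pair: a move of 3.6 kcal/mol, beyond the 1.2 kcal/mol that eight of ten keep; and the order that is called at B3LYP/def2-SVP cannot be called at B3LYP-D3(BJ)/def2-SVP.

How often such an estimate holds was counted on some computed cases of the class; for further cases it may hold less often.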